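`C[S:1]C(F)(F)F.COc1ccc([C:6](=[O:5])[O:8][OH:3])cc1`

Notes to self on this one. S1 carries a methyl group and a trifluoromethyl group. O3 is the end oxygen of the peroxide: it holds H3 and is bonded to O8. O8 is bonded to C6, which also has the carbonyl oxygen O5 and the ring, and the ring has a methoxy group para to C6.

As drawn: `C[S:1]C(F)(F)F.COc1ccc([C:6](=[O:5])[O:8][OH:3])cc1>>C[S@:1](C(F)(F)F)=[O:3].COc1ccc([C:6]([OH:5])=[O:8])cc1`.

As drawn, from left to right, this step is an oxidation of a sulfide or thiophene at sulfur by a peracid.

S1-O3 and H3-O5 form; O3-H3 and O3-O8 break. On the right the double bond from C6 runs to O8, and O5 carries the former H3. Notation for these notes: by bond order is meant the Wiberg bond order in the IAO basis, by charge the IAO charge.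

The forecaster pictured S1 attacking O3 as O3-O8 gives way, with H3 migrating to O5 through a single transition state. The forecaster reasoned that the trifluoromethyl group would pull density off S1 and leave its lone pair less available. It reasoned that the methoxy group would feed density toward the carbonyl and make O3 a poorer target. The forecaster expected both groups to raise the barrier above that of a plain sulfide. The forecaster expected O3-O8 to change before H3-O5. The path should then run in two stages, with the proton crossing to O5 in a second phase behind the saddle. The forecaster reasoned that the deactivated S1 would need an almost complete S1-O3 bond before O3-O8 gives way, so the transition state should be late.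

Now the path itself: barriers are counted from the complex of the two partners; unless something else is named they are given in electronic energy, in the gas phase, at B3LYP-D3(BJ)/def2-SVP. Keep an eye on S1-O3 and O3-O8 here: at 25% of the stretch of the path in which the bonds change the electronic energy at B3LYP-D3(BJ)/def2-SVP in the gas phase is 15.5 kcal/mol above the complex of the two partners, with S1-O3 at 2.30 Å (bond order 0.20), H3-O5 at 1.62 Å (0.14), O3-H3 at 1.00 Å (0.71), O3-O8 at 1.63 Å (0.76).

Where does the transition state lie? The transition state comes at 53% of the stretch of the path in which the bonds change. Its position next: the blind forecast that the transition state would be late does not hold: judged by how far the bond changes have come, the transition state is early. The calculation gives a barrier in electronic energy above the complex of the two partners at B3LYP-D3(BJ)/def2-SVP in the gas phase that comes to 20.6 kcal/mol. Beside it stands a barrier in electronic energy above the complex of the two partners at ωB97M-V/def2-TZVP//B3LYP-D3(BJ)/def2-SVP in the gas phase that comes to 27.1 kcal/mol. For the height, the blind forecast of 28.0 kcal/mol for the barrier in electronic energy above the complex of the two partners at B3LYP-D3(BJ)/def2-SVP in the gas phase lies 7.4 kcal/mol over the calculated value.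

Do the bonds change together or one after the other? Along the path O3-H3 lags behind O3-O8. For the proton, along the path H3-O5 and O3-H3 change together. The blind forecast that O3-O8 would change before H3-O5 along the path holds: along the path O3-O8 changes before H3-O5. The forecast that the path would run in two stages does not hold: along the path the bonds change in one stage.

Then come H3-O5 and O3-H3: at 98% of the stretch of the path in which the bonds change the electronic energy at B3LYP-D3(BJ)/def2-SVP in the gas phase is 6.3 kcal/mol below the complex of the two partners, with S1-O3 at 1.65 Å (bond order 1.07), H3-O5 at 1.01 Å (0.67), O3-H3 at 1.54 Å (0.19), O3-O8 at 2.25 Å (0.04).

At 98% of that stretch the path is not yet at its end: the energy there lies 28.8 kcal/mol above the minimum at the product end of the path. The full path carries a -35.1 kcal/mol reaction energy in electronic energy between the minima at the two ends of the path at B3LYP-D3(BJ)/def2-SVP in the gas phase. Oxidised sulfur needs a larger basis than def2-SVP. This step's reaction energy is better taken from ωB97M-V/def2-TZVP, which on the same geometries gives -45.4 kcal/mol.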